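Here is the reaction as drawn: `CCOc1cc[c:2](-[c:9]2[n:8][o:5][c:6](=O)[o:3]2)cc1>>CCOc1cc[c:2]([N:8]=[C:9]=[O:3])cc1.O=[C:6]=[O:5]`. Start with what sits around the reacting atoms. The starting material carries a five-membered ring of two carbons, two oxygens and one nitrogen, with an aryl group attached to it. On the aryl side, C2 is the benzene carbon that holds the ring, and an ethoxy group stands para to it. C2 is bonded to C9, and C9 sits between N8 and O3. N8 has O5 as its other ring neighbour, so the ring holds a nitrogen-oxygen single bond, N8-O5. C6 sits between O5 and O3 and also carries a carbonyl oxygen.

Now look at the other side of the arrow. There I see an aryl isocyanate, `CCOc1cc[c:2]([N:8]=[C:9]=[O:3])cc1`, and carbon dioxide, `O=[C:6]=[O:5]`. In the isocyanate the aryl group stands on nitrogen, so C2-N8 forms and C2-C9 breaks. The ring has to open in two places as well: N8-O5 breaks and C6-O3 breaks. That makes one new bond and three lost. C9-O3 rises to a double bond, and so does O5-C6. The calculation joins the starting material and the two products through one saddle point. How high is it?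

Energies are electronic, at B3LYP-D3(BJ)/def2-SVP; the barrier is counted from the minimum at the reactant end of the path; each number in a solvent rests on single points at the gas-phase geometries and is set against the gas phase; 0.5 kcal/mol or less counts as about the same. The computed step has a barrier of 41.2 kcal/mol in the gas phase. C2 is the atom that changes partner, from C9 to N8. The conductor-like model lowers the barrier by 1.8 kcal/mol in acetonitrile and lowers it by 0.9 kcal/mol in toluene. O3 ends on C9 alone, as the oxygen of the isocyanate. SMD lowers the barrier by 2.1 kcal/mol in acetonitrile and lowers it by 0.9 kcal/mol in toluene. C6 ends as the carbon of carbon dioxide, held by O5 and the carbonyl oxygen. Which of the two continuum models is used, the conductor-like one or SMD, moves the barrier by no more than 0.5 kcal/mol for either solvent. By charge is meant the IAO charge. The labelled atoms are C2 of the benzene ring and the five ring atoms C9, N8, O5, C6 and O3: at them C2-N8 forms, C2-C9, N8-O5 and C6-O3 break, and C9-N8, C9-O3 and O5-C6 gain bond order. The labelled atoms bear 0.32 e more charge, whatever its sign, at the transition state than at the reactant end of the path. In every 100 steps computed alike whose labelled atoms bear over 0.10 e more charge, signs aside, at the transition state, acetonitrile in the conductor-like model lowers the barrier in 64, raises it in 15 and leaves it about the same in 21: this step belongs to the 64 with the lower barrier; in SMD acetonitrile lowers this step's barrier.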